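The propyl member: `CCC[C@H:8]1[CH2:2][C:1](=O)[O:6]1>>CCC[CH:8]=[CH2:2].O=[C:1]=[O:6]`. The 4-bromophenyl member: `O=[C:1]1[CH2:2][C@H:8](c2ccc(Br)cc2)[O:6]1>>O=[C:1]=[O:6].Brc1ccc([CH:8]=[CH2:2])cc1`.

Taken from left to right as drawn, the one reaction is a loss of carbon dioxide from a beta-lactone ([2+2] cycloreversion to an alkene) and so is the other.

Same in both: the left-hand side is one molecule with a four-membered lactone ring, made of a carbonyl carbon, two further carbons and one oxygen. Labels for later use: C1 is the carbonyl carbon, O6 its ring oxygen, C2 the methylene carbon beside C1, and C8 the carbon linking C2 to O6. The right-hand side is two separate molecules: an alkene built on C8 and C2, and carbon dioxide, which holds C1, O6 and the carbonyl oxygen. Two bonds break, C2-C1 and C8-O6, and the ring is gone. C2-C8 rises to a double bond, and O6-C1 rises to a double bond. The one changed group sits on C8: a propyl group in the propyl member, a 4-bromophenyl group in the 4-bromophenyl member. It stands directly on an atom whose bonds change, next to C2 and O6 on the left. On the right it belongs to the alkene, on C8, next to C2, and the carbon dioxide carries none of it. In the 4-bromophenyl group, the bromine stands opposite the benzene ring carbon bonded to C8.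

Reactants and products keep their gas-phase structures, and the solvent model is applied to these in a single-point calculation; neither the kind of energy nor the level changes: each number is an electronic reaction energy at B3LYP-D3(BJ)/def2-SVP; lower means further towards the negative; at 1.0 kcal/mol or less apart, two reaction energies are too close to call; for both members the reaction energy is taken between the separate, relaxed molecules of the two sides, right-hand side less left-hand side.

In the gas phase, -6.9 kcal/mol is computed as the reaction energy of the propyl member, -11.7 kcal/mol as that of the 4-bromophenyl member: a difference of 4.8 kcal/mol, and the 4-bromophenyl member lies lower.

For the reaction energy in a conductor-like polarizable continuum model of toluene the calculation returns -5.0 kcal/mol for the propyl member and -10.3 kcal/mol for the 4-bromophenyl member; the difference comes to 5.3 kcal/mol, and the lower value belongs to the 4-bromophenyl member.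

On paper, the 4-bromophenyl member's reaction forwards and the propyl member's backwards add up to an exchange, whose energy is the 4-bromophenyl member's reaction energy less the propyl member's.

On going from the gas phase to the conductor-like model of toluene the reaction energy of the propyl member shifts by +1.9 kcal/mol, the one of the 4-bromophenyl member by +1.4 kcal/mol; with its sign, the difference is -4.8 kcal/mol before and -5.3 kcal/mol after the change, 0.5 kcal/mol apart.

For this class the count runs over 196 pairs, which draw on 106 reactions: the median sizes are 1.4 kcal/mol for the shift of a reaction energy and 0.3 kcal/mol for the change of a difference; in eight pairs out of ten the change stays at 0.5 kcal/mol or less; 140 pairs can be ranked in the gas phase, and in the conductor-like model of toluene the ranking is unchanged in 133, reversed in none and lost, as too close, in 7; this pair was itself counted.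

If the pair is a new one of this class, no correction is applied: the difference in the gas phase is taken over in the conductor-like model of toluene, and eight times out of ten that misses by 0.5 kcal/mol or less; the lower member stays the lower in 133 of 140 pairs that can be ranked; for a single reaction energy the median shift is 1.4 kcal/mol, two times the difference's 0.3 kcal/mol or more; the 0.5 kcal/mol reflects how the differences scatter, not how accurate the continuum model is.

This pair: a change of 0.5 kcal/mol in the difference, within the 0.5 kcal/mol that covers eight pairs in ten; the ranking is the same both times: the 4-bromophenyl member lies lower in the gas phase and in the conductor-like model of toluene.

How often such an estimate holds was counted on some computed cases of the class; for further cases it may hold less often.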